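At the reactant end of the path, before any bond has started to change, the two molecules stand as drawn: `[CH2:7]=[O+:3][O-:8].COC(=O)[C:5](Br)=[CH2:6]>>COC(=O)[C@:5]1(Br)[O:8][O:3][CH2:7][CH2:6]1`. The step drawn here, read from left to right, is a 1,3-dipolar cycloaddition of a carbonyl oxide to an alkene. The carbonyl oxide `[CH2:7]=[O+:3][O-:8]` is a chain of three heavy atoms: the methylene carbon C7, the central oxygen O3 and the terminal oxygen O8. C7 is joined to O3 by a double bond, and the two oxygens are joined by a single bond. As drawn, O3 carries a formal positive charge and O8 a formal negative charge. C7 bears two hydrogens and no other group. The alkene `[CH2:6]=[C:5](Br)C(=O)OC` has its double bond between C5 and C6. C6 is a methylene end with two hydrogens. C5 bears no hydrogen: it carries a bromine atom and a methyl ester group, and the carbonyl carbon of that ester is bonded directly to C5. The alkene thus has two different ends. The labels pair them as follows: C7 meets C6, which brings the two methylene carbons into contact, and O8 meets C5, the carbon with the bromine atom and the ester group. Two bonds form. C7-C6 is a new carbon-carbon bond, and O8-C5 is a new carbon-oxygen bond. In the same step, C7-O3 drops to a single bond and C6-C5 drops to a single bond. No atom leaves either partner, so the product holds every atom of both. The product `COC(=O)[C@@:5]1(Br)[CH2:6][CH2:7][O:3][O:8]1` is a saturated five-membered ring of three carbons and two adjacent oxygens, and it carries no formal charge. Going round that ring, the sequence is C5, O8, O3, C7, C6 and back to C5. C7 and C6 are now two linked methylene groups. C5 keeps the bromine atom and the ester group and is also bonded to O8 and C6, which gives it four different neighbours; the product is drawn with one configuration at this carbon. The path between these two ends runs through a saddle point of exo shape, with the ester carbonyl group s-cis to the reacting C6-C5 double bond. A bond's progress is the share made of its change in Wiberg bond order from end to end of the path; the energies, electronic, in the gas phase, at B3LYP-D3(BJ)/def2-SVP, count from the complex of the two partners. This step's barrier is 1.8 kcal/mol and its reaction energy -57.1 kcal/mol. At the saddle point C7-C6 measures 2.36 Å (bond order 0.24) and O8-C5 measures 2.48 Å (bond order 0.15). There the two forming bonds have come 17% of their way on the mean; in its class, 66 steps computed alike, the median is 21% and eight of ten lie between 17% and 27%: this step lies at the lower edge of that span, within a point of its end. Halved at the median of their reaction energies, -52.5 kcal/mol, these steps show a median of 20% at the saddle points of the more downhill half and of 25% in the other half: in this class the bonds have come less far at the saddle points of the more downhill steps; this step is of the more downhill half. Beside two other classes computed alike, from the most downhill on, each with its median reaction energy and the median of how far the bonds have come at its saddle points: this step's class, 66 steps: -52.5 kcal/mol, 21%; a transfer of two hydrogens from an amine borane to an imine, 54 steps: -19.8 kcal/mol, 38%; a Diels-Alder reaction of an azine with an alkene, 221 steps: -6.9 kcal/mol, 42%. Eight of ten or more of the steps of this step's class keep within 6 points of its median; allow for as much on a next step of the class; less far the more downhill that next step is. At the more reliable ωB97M-V/def2-TZVP the median reaction energy for the Diels-Alder reaction of an azine with an alkene would be about -13 kcal/mol in place of -6.9 kcal/mol.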